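`C[C:1]([CH3:10])=[CH:7][C-:6](C)[N+:4]#[C:3]c1ccncc1`

H10-C3 to make and H10-C10 to break: those are the two bonds at stake in `C[C:1]([CH3:10])=[CH:7][C-:6](C)[N+:4]#[C:3]c1ccncc1>>C[C:1](=[CH2:10])/[CH:7]=[C:6](C)\[N:4]=[CH:3]\c1ccncc1`. The step drawn here, read from left to right, is a [1,6] shift of hydrogen from a methyl group, cis to the dipole on the far carbon of the vinyl group, to the nitrile carbon of a C-vinyl nitrile ylide, giving a 2-azatriene. What do you have on the left? You have an open chain with two formal charges: C6 carries the negative charge and a methyl group, and N4, bonded to it, carries the positive charge. N4 is triply bonded to C3, and C3 bears a pyridine ring, joined through the ring carbon para to the ring nitrogen. Where does the hydrogen start? H10 sits on C10, one of the two methyl groups on C1. C1 is double-bonded to C7, which bears one hydrogen and is joined to C6. And what is new on the right? C10-C1 rises to a double bond, which leaves C10 a methylene end. C1-C7 drops to a single bond, and C7-C6 rises to a double bond. C3 now bears the former H10 beside its ring and a double bond to N4, and the product carries no formal charge. Geometries from B3LYP-D3(BJ)/def2-SVP; on them electronic energies in the gas phase, barriers from the reactant at its lowest located minimum. At B3LYP/def2-SVP this step's barrier is 11.6 kcal/mol, at B3LYP-D3(BJ)/def2-SVP 10.6 kcal/mol: a move by -1.0 kcal/mol. The 166 steps of its class computed alike show -1.9 kcal/mol in the median for that change, eight of ten between -3.2 kcal/mol and -0.7 kcal/mol: this step lies inside that span. For a next step computed alike expect the barrier at B3LYP-D3(BJ)/def2-SVP within 1.3 kcal/mol of its barrier at B3LYP/def2-SVP plus the class's median: of the steps counted, eight of ten or more bear that out. The bare distance between this step's two barriers is 1.0 kcal/mol; after the median is added the sum, 9.7 kcal/mol, stands 0.9 kcal/mol away, within the allowance. This step is not among the 166 steps counted.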